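`[CH2:1]=[CH:7][CH:2]=[CH2:4].CC(=O)OC[CH:3]=[O:9]`

Six atoms make up the ring in which the bonds change: C1, C7, C2 and C4 from the diene, C3 and O9 from the carbonyl partner. The hydrogen member is drawn as `[CH2:1]=[CH:7][CH:2]=[CH2:4].CC(=O)OC[CH:3]=[O:9]>>CC(=O)OC[C@@H:3]1[CH2:1][CH:7]=[CH:2][CH2:4][O:9]1`. Reading the drawing, C1-C3 forms and C4-O9 forms, and that closes the ring. C7-C2 rises to a double bond, while C1-C7, C2-C4 and C3-O9 each drop to a single bond. In the 2-thienyl member the diene is `c1csc(/[CH:4]=[CH:2]/[CH:7]=[CH2:1])c1`, and its partner is still `CC(=O)OCC=O`. One thing differs between the two: the group on C4, a 2-thienyl ring in place of a hydrogen. It sits directly on an atom that gains a bond.

A careful reader will want four things settled before saying anything about this group. Does the barrier move with it? How far has each new bond come at each transition state? How evenly do the two bonds change? Where does the step end?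

A barrier has to be counted from somewhere, and the terms come now: here the level is ωB97M-V/def2-TZVP//B3LYP-D3(BJ)/def2-SVP in the gas phase, energies are told in electronic energy and a barrier is measured from the separated molecules, save where something else is named. In the calculation, from the hydrogen member to the 2-thienyl member the barrier in electronic energy above the separated molecules at ωB97M-V/def2-TZVP//B3LYP-D3(BJ)/def2-SVP in the gas phase goes down by 2.6 kcal/mol, from 23.5 kcal/mol to 20.9 kcal/mol.

A barrier is one number for the whole step, and the questions about the bonds remain open. Any talk of how far a bond has come needs a definition as well: by bond order is meant the Wiberg bond order in the IAO basis, at B3LYP-D3(BJ)/def2-SVP.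

The group stands on C4. The next bond to ask about is C4-O9. How far has it come? The calculation has it this way: the share of its change in bond order that C4-O9 has made at the transition state of the 2-thienyl member, 25%, is smaller than that at the transition state of the hydrogen member, 35%. And the bond at the other end of the diene? Here the share of its change in bond order that C1-C3 has made at the transition state of the 2-thienyl member, 55%, is larger than that at the transition state of the hydrogen member, 47%. Within the 2-thienyl member, which of the two is further along? There, at the transition state of the 2-thienyl member, C4-O9 is less advanced than C1-C3.

Do the two bonds, averaged, tell a different story from one member to the other? The mean share of their change in bond order that the two forming bonds have made at the transition state of the hydrogen member, 41%, and that at the transition state of the 2-thienyl member, 40%, are about the same. How evenly they change is a separate matter, and it needs its own number: the synchronicity at the transition state of the hydrogen member, 0.85, is larger than that at the transition state of the 2-thienyl member, 0.63.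

Where on the path does each transition state stand? The transition state of the hydrogen member is central, and the transition state of the 2-thienyl member is early.

That leaves the end of the step, the products against the separate starting molecules. For this, the reaction energy in electronic energy between the separate, relaxed molecules of the two sides at ωB97M-V/def2-TZVP//B3LYP-D3(BJ)/def2-SVP in the gas phase for the 2-thienyl member, -24.3 kcal/mol, is higher than that for the hydrogen member, -27.8 kcal/mol.

And the barriers from the method that gave the geometries? The barrier in electronic energy above the separated molecules at B3LYP-D3(BJ)/def2-SVP in the gas phase for the 2-thienyl member, 15.4 kcal/mol, is lower than that for the hydrogen member, 17.4 kcal/mol.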